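The ring of atoms in which the bonds change has to be read from the reaction as drawn: `COC(=O)C[N+:6](=[CH2:9])[O-:3].CO/[CH:5]=[CH:8]/C#N>>COC(=O)C[N:6]1[CH2:9][C@H:5](OC)[C@@H:8](C#N)[O:3]1`. On the left stand two molecules. In the nitrone, N6 carries a formal positive charge, is double-bonded to the methylene carbon C9 and is single-bonded to O3, which carries a formal negative charge. N6 also bears the side chain with the ester group. In the alkene, C5 carries the methoxy group, C8 carries the cyano group, and a double bond joins C5 and C8.

The step drawn here, read from left to right, is a 1,3-dipolar cycloaddition of a nitrone to an alkene.

Which atoms join? On the right, C9-C5 and O3-C8 are new bonds. C5-C8 drops to a single bond, and so does C9-N6. The product holds a five-membered ring of N6, C9, C5, C8 and O3, and its drawing shows no formal charges. At the saddle point, the reacting atoms form a ring of five atoms, and the shape is exo, with the cyano group as the reference group.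

Where do the structures come from? The saddle point and the minima on both sides were optimised at B3LYP-D3(BJ)/def2-SVP in the gas phase. The other two levels here are single points on those geometries. Two questions are open: how high is the barrier at each level, and how far does the number differ from level to level?

Here the level is B3LYP-D3(BJ)/def2-SVP in the gas phase, energies are told in electronic energy and a barrier is measured from the separated molecules, save where something else is named. How high is the step at the level of the geometry? The calculation gives an 11.0 kcal/mol barrier at B3LYP-D3(BJ)/def2-SVP in the gas phase, in electronic energy, above the separated molecules. And between the two ends of the step? There stands a reaction energy of -21.6 kcal/mol at B3LYP-D3(BJ)/def2-SVP in the gas phase, in electronic energy, between the separate, relaxed molecules of the two sides.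

Next comes B3LYP/def2-SVP. What barrier belongs to it? Here the step carries a 19.2 kcal/mol barrier at B3LYP/def2-SVP//B3LYP-D3(BJ)/def2-SVP in the gas phase, in electronic energy, above the separated molecules. How large is the shift against the geometry's own level? In electronic energy in the gas phase, the change from B3LYP-D3(BJ)/def2-SVP to B3LYP/def2-SVP//B3LYP-D3(BJ)/def2-SVP raises the barrier, counted from the separated molecules, by 8.2 kcal/mol. For the two ends of the step, the calculation arrives at a reaction energy of -15.0 kcal/mol at B3LYP/def2-SVP//B3LYP-D3(BJ)/def2-SVP in the gas phase, in electronic energy, between the separate, relaxed molecules of the two sides.

There remains PBE0-D3(BJ)/def2-SVP. What stands there for the barrier? The calculation puts the step at a 10.0 kcal/mol barrier at PBE0-D3(BJ)/def2-SVP//B3LYP-D3(BJ)/def2-SVP in the gas phase, in electronic energy, above the separated molecules. And for the two ends of the step? Here they are separated by a reaction energy of -28.4 kcal/mol at PBE0-D3(BJ)/def2-SVP//B3LYP-D3(BJ)/def2-SVP in the gas phase, in electronic energy, between the separate, relaxed molecules of the two sides.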